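The trimethylsilyl member: `C[Si](C)(C)[C-:9]([CH:4]=[CH2:1])[N+:7](C)=[CH2:5]>>C[Si](C)(C)[C:9]1=[CH:4][CH2:1][CH2:5][N:7]1C`

The 3-methoxyphenyl member: `COc1cccc([C-:9]([CH:4]=[CH2:1])[N+:7](C)=[CH2:5])c1>>COc1cccc([C:9]2=[CH:4][CH2:1][CH2:5][N:7]2C)c1`

One class holds both reactions shown: taken from left to right as drawn, either one is a 1,5-electrocyclisation of a C-vinyl azomethine ylide.

Same in both reactions: the reacting atoms and the labels they carry, so one account covers the pair. Left-hand side of each: an open chain with two formal charges, minus on C9 and plus on N7. C9 carries the vinyl group, with C4 attached to it and C1 as the methylene end. N7 has a double bond to the methylene carbon C5. Right-hand side of each: a neutral five-membered ring with one nitrogen. Both formal charges are gone.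

Bond changes, told once: C5-C1 forms and closes the ring. N7-C5 drops to a single bond. C4-C1 drops to a single bond. C9-C4 rises to a double bond.

The one changed group sits on C9. The trimethylsilyl member has a trimethylsilyl group there, attached through silicon. The 3-methoxyphenyl member has a 3-methoxyphenyl group there, attached through a ring carbon. Its methoxy group stands on the benzene ring, meta to that carbon. On both sides, then, the changed group sits directly on an atom whose bonds change, C9 being one end of C9-C4. On the right-hand side, C9 is a ring atom.

Neither the kind of energy nor the medium changes: each number is an electronic reaction energy in the gas phase; both reaction energies are defined alike: the difference between the reactant and the product, each at its lowest located minimum, with the left-hand side subtracted; the same structures, those optimised at B3LYP-D3(BJ)/def2-SVP, are used at both levels; reaction energies are ranked with their signs, the more negative being the lower, and not ranked at 1.0 kcal/mol or less apart.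

At B3LYP/def2-SVP, -41.7 kcal/mol is computed as the reaction energy of the trimethylsilyl member, -39.4 kcal/mol as that of the 3-methoxyphenyl member: the trimethylsilyl member is lower in reaction energy by 2.3 kcal/mol.

The reaction energies at B3LYP-D3(BJ)/def2-SVP are -41.0 kcal/mol (the trimethylsilyl member) and -38.6 kcal/mol (the 3-methoxyphenyl member); the difference comes to 2.4 kcal/mol, and the lower value belongs to the trimethylsilyl member.

The difference, the 3-methoxyphenyl member's reaction energy less the trimethylsilyl member's, is itself a reaction energy: that of a formal exchange, the 3-methoxyphenyl member's reaction run forwards and the trimethylsilyl member's run backwards.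

The step from B3LYP/def2-SVP to B3LYP-D3(BJ)/def2-SVP changes the reaction energy of the trimethylsilyl member by +0.7 kcal/mol and that of the 3-methoxyphenyl member by +0.8 kcal/mol; the difference was +2.3 kcal/mol and becomes +2.4 kcal/mol: a change of 0.1 kcal/mol.

For this class the count runs over 154 pairs, which draw on 112 reactions: by size, reaction energies shift by 0.6 kcal/mol in the median and differences change by 0.2 kcal/mol; eight in ten differences change by no more than 0.8 kcal/mol; for the 129 pairs that can be ranked at B3LYP/def2-SVP, the ranking at B3LYP-D3(BJ)/def2-SVP is the same in 126, reversed in none and too close to call in 3; this pair is one of the pairs counted for the class.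

If a further pair from the class is to be judged, the difference at B3LYP/def2-SVP serves as the estimate at B3LYP-D3(BJ)/def2-SVP, to within 0.8 kcal/mol eight times out of ten; of the 129 ranked pairs the ranking survives in 126; for a single reaction energy the median shift is 0.6 kcal/mol: at least twice a difference's 0.2 kcal/mol; the 0.8 kcal/mol reflects how the differences scatter, not how accurate either level is.

Carried over unchanged, this pair's difference would be off by 0.1 kcal/mol, within the 0.8 kcal/mol allowed; at B3LYP/def2-SVP as at B3LYP-D3(BJ)/def2-SVP, the lower reaction energy belongs to the trimethylsilyl member.

How often such an estimate holds was counted on some computed cases of the class; for further cases it may hold less often.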